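The forecaster pictured `COC/[CH:4]=[CH:3]/[CH:5]=[CH:6]/C.FC(F)C[CH:7]=[O:2]>>COC[C@@H:4]1[CH:3]=[CH:5][C@H:6](C)[O:2][C@H:7]1CC(F)F` as a ring closure in one transition state, with the new bonds C4-C7 and C6-O2 forming there.

As drawn, from left to right, this step is a hetero-Diels-Alder reaction of a diene with a heterodienophile. Partner A is `C/[CH:6]=[CH:5]/[CH:3]=[CH:4]/COC`, which bears C3, C4, C5 and C6, and partner B is `[O:2]=[CH:7]CC(F)F`, which bears O2 and C7. Reading the drawing: C4 carries the methoxymethyl group, C6 the methyl group and C7 the difluoroethyl chain. The product ring has six atoms, in the order C4, C3, C5, C6, O2, C7. C4-C7 and C6-O2 are the two new bonds, C7-O2 drops to a single bond, C4-C3 and C5-C6 drop to single bonds, and C3-C5 rises to a double bond.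

Now the reasoning from those structures alone. The forecaster judged that the groups on C4 and C6 would be weakly donating. It thought the fluorines would make C7 somewhat more electrophilic, but that partner B would stay a fairly ordinary aliphatic aldehyde with no conjugating acceptor. The forecaster expected C4 to attack C7 as the nucleophilic end, so C4-C7 should be the shorter of the two forming bonds at the transition state. Oxygen should be the less willing partner at that stage, and C6-O2 should stay the longer of the two. It reasoned that negative charge on oxygen would find stabilisation only late. Overall the transition state should be central, neither especially early nor especially late. For the height, the forecaster reasoned that an uncatalysed thermal addition would pay an entropic penalty for bringing two molecules together, and that an enthalpic barrier would come on top of that.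

On to the geometry, taking the carbon-carbon bond to begin with. The optimised structure shows a C4-C7 distance of 2.06 Å at the transition state. The forecast of 2.05 Å for C4-C7 is 0.01 Å shorter than the calculated value and counts as a hit. Over on the oxygen side comes a C6-O2 distance of 2.03 Å. The forecast of 2.35 Å for C6-O2 is 0.32 Å longer than the calculated value. For scale, the ring ends up with a C4-C7 distance of 1.54 Å at the product end of the path and a C6-O2 distance of 1.42 Å.

Lengths alone leave open how far each bond has come, so bond orders are the next thing to look at. The bond orders are of Wiberg's kind, in the IAO basis and the charges are IAO charges, at B3LYP-D3(BJ)/def2-SVP. The saddle point has C4-C7 with a bond order of 0.47 at the transition state and C6-O2 with a bond order of 0.34. Around the old diene the calculation has C3-C5 with a bond order of 1.46, C4-C3 with a bond order of 1.37 and C5-C6 with a bond order of 1.41. The carbonyl appears as C7-O2 with a bond order of 1.42. C4-C7 stands at 49% of its change in bond order, and C6-O2 stands at 36% of its change in bond order. The two forming bonds have made 42% of their change in bond order on average, with a synchronicity of 0.86 at the transition state. The blind forecast that the transition state would be central holds: the transition state is central.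

How much charge has crossed between the two molecules by then? Partner A has given up 0.25 e of charge at the transition state, and partner B has taken up 0.25 e of charge at the transition state. Orbitals next, from the separate molecules. Partner A has the HOMO of partner A at -6.1 eV at B3LYP-D3(BJ)/def2-SVP and the LUMO of partner A at -0.9 eV at B3LYP-D3(BJ)/def2-SVP. Partner B has the HOMO of partner B at -7.6 eV at B3LYP-D3(BJ)/def2-SVP and the LUMO of partner B at -1.2 eV at B3LYP-D3(BJ)/def2-SVP. The gap from the HOMO of partner B to the LUMO of partner A at B3LYP-D3(BJ)/def2-SVP, 6.7 eV, is larger than the gap from the HOMO of partner A to the LUMO of partner B at B3LYP-D3(BJ)/def2-SVP, 4.9 eV.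

Energies now. Unless the sentence names something else, read every energy as free energy (low modes after Grimme, 1 atm) at ωB97M-V/def2-TZVP on geometries from B3LYP-D3(BJ)/def2-SVP in the gas phase and every barrier as measured from the separated molecules. The transition state computed for this step is the exo one; the endo one lies lower in energy. Begin with the split into distortion and interaction. The 30.5 kcal/mol of electronic energy to distort partner A, the 16.1 kcal/mol of electronic energy to distort partner B and the electronic interaction energy of -32.2 kcal/mol between them add up to the barrier of 14.4 kcal/mol in electronic energy above the separated molecules at B3LYP-D3(BJ)/def2-SVP in the gas phase. The electronic distortion energy of partner A at B3LYP-D3(BJ)/def2-SVP in the gas phase, 30.5 kcal/mol, is larger than that of partner B, 16.1 kcal/mol. Across the step as a whole, the calculation has a -7.3 kcal/mol reaction energy between the separate, relaxed molecules of the two sides, in free energy (low modes after Grimme, 1 atm) at ωB97M-V/def2-TZVP//B3LYP-D3(BJ)/def2-SVP in the gas phase.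

Now the climb itself, level by level. Keeping the structures of the saddle point and of the minima on both sides as B3LYP-D3(BJ)/def2-SVP gave them, the barrier in free energy (low modes after Grimme, 1 atm) above the separated molecules in the gas phase is 32.1 kcal/mol at B3LYP-D3(BJ)/def2-SVP, 42.5 kcal/mol at B3LYP/6-31G(d), 38.9 kcal/mol at B3LYP-D3(BJ)/def2-TZVP, 41.0 kcal/mol at M06-2X/def2-TZVP and 40.2 kcal/mol at ωB97M-V/def2-TZVP. The blind forecast of 33.0 kcal/mol for the barrier in free energy (low modes after Grimme, 1 atm) above the separated molecules at ωB97M-V/def2-TZVP//B3LYP-D3(BJ)/def2-SVP in the gas phase lies 7.2 kcal/mol under the calculated value.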